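In the reaction `C[N+:2](=[CH2:7])[N-:4]C(=O)C(F)(F)F.CS(=O)(=O)[C:1](C)=[CH2:8]>>CS(=O)(=O)[C@:1]1(C)[N:4](C(=O)C(F)(F)F)[N:2](C)[CH2:7][CH2:8]1`, C7 is a methylene end joined by a double bond to N2. N2 carries a methyl group and the positive formal charge. Its neighbour N4 carries the negative formal charge and a trifluoroacetyl group, whose carbonyl carbon is bonded directly to N4. In the second reactant, C8 is a methylene end joined by a double bond to C1, and C1 holds a methyl group and the methylsulfonyl group, attached through sulfur. The step drawn here, read from left to right, is a 1,3-dipolar cycloaddition of an azomethine imine to an alkene.

Two bonds form. C7-C8 joins the two methylene ends, and N4-C1 joins the nitrogen with the trifluoroacetyl group to the carbon with the methylsulfonyl group. C7-N2 drops to a single bond, and C8-C1 drops to a single bond. The drawn product holds a five-membered ring of two nitrogens and three carbons, with no formal charge left on either nitrogen. In that product C1 is a ring carbon with four different neighbours: the methyl group, sulfur, N4 and C8. The methyl group stays on N2, and the trifluoroacetyl group stays on N4.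

The transition state studied here is the exo one, with the methylsulfonyl group as the reference group. The level is B3LYP-D3(BJ)/def2-SVP in the gas phase and the energies are given in electronic energy, unless something else is named; a barrier is counted from the complex of the two partners. By bond order is meant the Wiberg bond order in the IAO basis, by charge the IAO charge. The path has a single stage.

Where along the path does the transition state lie? The transition state lies at 37% of the stretch of the path in which the bonds change. The atoms to look at there are C7, C8, N4 and C1: 37% into the stretch of the path in which the bonds change, the electronic energy at B3LYP-D3(BJ)/def2-SVP in the gas phase stands at 8.4 kcal/mol above the complex of the two partners; C7-C8 is 2.19 Å long (bond order 0.35), N4-C1 is 2.39 Å long (0.21). How high is the barrier? The calculation finds a barrier of 8.4 kcal/mol in electronic energy above the complex of the two partners at B3LYP-D3(BJ)/def2-SVP in the gas phase. Beside it stands a barrier of 11.9 kcal/mol in electronic energy above the complex of the two partners at ωB97M-V/def2-TZVP//B3LYP-D3(BJ)/def2-SVP in the gas phase. What share of their change in bond order have the forming bonds made at the transition state? The two forming bonds have made 28% of their change in bond order at the transition state, on average: by that measure (under 40% early, over 60% late) it is early; where it lies on the way, in per cent of the stretch, is another measure.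

The bonds to look at here are C7-C8 and N4-C1. 99% into the stretch of the path in which the bonds change, the electronic energy at B3LYP-D3(BJ)/def2-SVP in the gas phase stands at 29.7 kcal/mol below the complex of the two partners; C7-C8 is 1.54 Å long (bond order 0.98), N4-C1 is 1.63 Å long (0.87). At 99% of that stretch the path is not yet at its end: the energy there lies 16.0 kcal/mol above the minimum at the product end of the path. The calculation gives a reaction energy of -45.7 kcal/mol in electronic energy between the minima at the two ends of the path at B3LYP-D3(BJ)/def2-SVP in the gas phase.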